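A: Start with what the forecaster had in hand: the two structures, the bonds that change, the level, the medium and the question put to it. It had no number of the calculation.

B: Then take me through the structures as it had them.

A: The reactant is `CCC(=O)[C@H:3]([C:6]#[CH:9])[O:2][S:8]C`. C3 carries a hydrogen, O2, the alkyne carbon C6 and the carbonyl carbon of the ketone. O2 is bonded to S8, and S8 bears a methyl group. C6 is triple-bonded to the terminal carbon C9. The product is `CCC(=O)[CH:3]=[C:6]=[CH:9][S@:8](C)=[O:2]`, where S8 is bonded to C9, to O2 and to the methyl group.

B: What class of step is that?

A: As drawn, from left to right, this step is a [2,3]-sigmatropic rearrangement of a propargylic sulfenate to an allenyl sulfoxide.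

B: Which bonds have to change?

A: C9-S8 forms and C3-O2 breaks. C6-C3 rises to a double bond, and so does O2-S8. C9-C6 goes from triple to double as drawn. The reacting atoms O2, C3, C6, C9 and S8 make up a ring of five atoms at the transition state, and the path in question is the one with the ketone's carbonyl group s-cis to the forming C6-C3 double bond.

B: What did the forecaster make of those changes?

A: The forecaster reasoned that the sulfoxide should be considerably more stable than the sulfenate. It also reasoned that the sulfur lone pair should be a willing nucleophile. The forecaster argued that the ketone on C3 should slightly weaken the carbon-oxygen bond.

B: Where should those arguments lead on the energy?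

A: In the forecaster's view the step should be facile and strongly downhill. The forecaster guessed a single value for the barrier on those grounds.

B: And the transition state?

A: The forecaster concluded that such a downhill step should have an early transition state. It expected the carbon-oxygen bond to be only modestly stretched there. It expected the carbon-sulfur bond to be still long, and it guessed a distance for each of the two.

B: Then the calculation. How high is the step?

A: What follows is free energy (harmonic, 1 M) at ωB97M-V/def2-TZVP on geometries from B3LYP-D3(BJ)/def2-SVP in the gas phase wherever nothing else is named, with each barrier counted from the reactant at its lowest located minimum. On the geometries optimised at B3LYP-D3(BJ)/def2-SVP, the saddle point's and those of the minima on both sides, the barrier in free energy (harmonic, 1 M) above the reactant at its lowest located minimum in the gas phase comes to 17.8 kcal/mol at B3LYP-D3(BJ)/def2-SVP, 16.8 kcal/mol at B3LYP-D3(BJ)/6-31G(d), 26.7 kcal/mol at M06-2X/6-31G(d), 22.2 kcal/mol at ωB97X-D/def2-TZVP and 22.9 kcal/mol at ωB97M-V/def2-TZVP.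

The blind forecast of 21.0 kcal/mol for the barrier in free energy (harmonic, 1 M) above the reactant at its lowest located minimum at ωB97M-V/def2-TZVP//B3LYP-D3(BJ)/def2-SVP in the gas phase came out 1.9 kcal/mol too low, which counts as a hit.

B: Now the geometry. What happens to the bond that breaks?

A: The optimised structures have C3-O2 measuring 1.44 Å at the reactant end of the path and C3-O2 measuring 1.93 Å at the transition state.

The forecast of 1.95 Å for C3-O2 came out 0.02 Å too long, which counts as a hit.

B: And the bond that forms?

A: The product end supplies the reference, with C9-S8 measuring 1.86 Å at the product end of the path. The saddle point has C9-S8 measuring 2.61 Å at the transition state.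

The forecast of 2.35 Å for C9-S8 came out 0.26 Å too short.

B: Distances are one measure. What do the electrons say at the saddle point?

A: The charges are IAO charges and the bond orders are of Wiberg's kind, in the IAO basis, at B3LYP-D3(BJ)/def2-SVP. The two bonds that form and break come to a bond order of 0.23 for C9-S8 at the transition state and a bond order of 0.46 for C3-O2.

B: What about the three bonds along the chain?

A: The calculation has a bond order of 1.32 for C6-C3, a bond order of 1.13 for O2-S8 and a bond order of 2.54 for C9-C6.

B: Where does the charge go on the two heteroatoms?

A: Sulfur carries 0.35 e on S8 at the reactant end of the path and 0.61 e on S8 at the transition state. Oxygen carries -0.50 e on O2 at the reactant end of the path and -0.63 e on O2 at the transition state.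

B: Put the two main bonds on a common scale. Where do they stand?

A: C3-O2 stands at 52% of its change in bond order. C9-S8 stands at 29% of its change in bond order.

B: Which of them moves ahead on the path?

A: C3-O2 is further along than C9-S8 at the transition state, and along the path C3-O2 changes before C9-S8.

B: Is there any intermediate stop along the way?

A: The path has a single stage.

B: And the position of the saddle point on the whole path?

A: On average the two forming and breaking bonds stand at 40% of their change in bond order at the transition state, and the calculation has a synchronicity of 0.72 at the transition state.

The blind forecast that the transition state would be early does not hold: the transition state is central.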